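`CC(C)(c1ccoc1)[C:3]#[CH:5].C1CO[BH:1]O1`

Two bonds have to be made, C5-B1 and C3-H1, and one has to be broken, B1-H1, in the reaction `CC(C)(c1ccoc1)[C:3]#[CH:5].C1CO[BH:1]O1>>CC(C)(c1ccoc1)/[CH:3]=[CH:5]/[B:1]1OCCO1`. As drawn, from left to right, this step is a hydroboration of an alkyne by a free monomeric borane, boron and hydrogen adding to one side over four centres. The alkyne is terminal: C5 is the end carbon of the triple bond and carries one hydrogen, and C3, the other carbon of that bond, is joined to a quaternary carbon. This quaternary carbon bears two methyl groups and a furan ring, attached through a ring carbon that has no bond to the ring oxygen. The borane is a five-membered ring made up of B1, two oxygen atoms and two methylene carbons; both oxygen atoms are bonded to B1, and the two methylene carbons are bonded to each other. B1 has three neighbours, these two oxygen atoms and H1. The four reacting atoms are C3, C5, B1 and H1, and their surroundings differ at the two ends of the alkyne: a hydrogen stands on C5, the quaternary carbon on C3. New in the product are the bonds from boron to C5 and from H1 to C3: C5 now bears B1 and its hydrogen, C3 bears the former H1 and the quaternary carbon, and C5-C3, a triple bond in the alkyne, is a double bond. Across that double bond, B1 and H1 stand cis, and the boron ring and the quaternary carbon stand trans. Both barriers start from the separated molecules; B3LYP-D3(BJ)/def2-SVP is the level of geometries, harmonic frequencies and energies alike; the gases are ideal, 1 atm each, 298.15 K; in this class two molecules meet at the saddle point. To the electronic barrier are added the changes in zero-point energy and thermal enthalpy and the entropy term, which is minus the temperature times the change in entropy. The correction of +13.0 kcal/mol carries this step's electronic barrier, 27.9 kcal/mol, to the barrier in free energy, 40.9 kcal/mol. Two molecules become one unit at the saddle point, so free motion turns into vibration: the entropy term alone comes to +13.5 kcal/mol. 126 steps counted for the class: a median correction of +12.8 kcal/mol, four in five between +11.2 kcal/mol and +14.2 kcal/mol; this step's correction lies inside that range. The class's lesson for a further step: electronic barrier plus 12.8 kcal/mol for the barrier in free energy; a margin of 1.6 kcal/mol covered at least four in five counted steps. Here: 40.7 kcal/mol by the sum, 40.9 kcal/mol by the calculation: 0.2 kcal/mol apart, inside the margin.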